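Student: When peracetic acid hands an oxygen atom to the chloroquinone, what happens to each bond along the way, and where on the path is the top?

Tutor: Let us begin at the reactant end, with both molecules still intact. The quinone is `O=C1C=C(Cl)C(=O)[CH:4]=[CH:9]1`, a six-membered ring with two carbonyl groups, one ring double bond that bears chlorine and one, C9-C4, that carries only hydrogens. The peracid is `C[C:3](=[O:10])[O:6][OH:2]`. In it O2 is the outer oxygen of the peroxide unit; it holds H2 and is joined through O6 to the carbonyl carbon C3, whose carbonyl oxygen is O10.

Now look at the products, `O=C1C=C(Cl)C(=O)[C@H:4]2[C@@H:9]1[O:2]2` and `C[C:3]([OH:10])=[O:6]`. O2 has become the third member of a three-membered ring with C4 and C9, so C9-O2 forms and C4-O2 forms. O2 must let go of its old neighbours: O2-O6 breaks and O2-H2 breaks. The hydrogen ends up on the former carbonyl oxygen, which means H2-O10 forms. In the drawing, C9-C4 drops to a single bond, as does C3-O10, while C3-O6 rises to a double bond.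

That leaves several things open. Where do the atoms stand at the start of the stretch in which the bonds change? Where on that stretch is the transition state, and how high is it? Does the hydrogen leave O2 and arrive at O10 in one motion?

Two conventions are needed. On energies, the level is B3LYP-D3(BJ)/def2-SVP in the gas phase and the energies are given in electronic energy, unless something else is named; a barrier is counted from the complex of the two partners. On the bonding measures, by bond order is meant the Wiberg bond order in the IAO basis, by charge the IAO charge.

Start with the distances from O2 to the two ring carbons, and with H2 between its two oxygens. In the calculation, 1% into the stretch of the path in which the bonds change, the electronic energy at B3LYP-D3(BJ)/def2-SVP in the gas phase stands at 10.5 kcal/mol above the complex of the two partners; C9-O2 is 2.40 Å long (bond order 0.05), C4-O2 is 2.44 Å long (0.04), H2-O10 is 1.66 Å long (0.12), O2-H2 is 1.00 Å long (0.73), O2-O6 is 1.45 Å long (0.94).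

Next, the top of the path. For its position, the transition state lies at 49% of the stretch of the path in which the bonds change. The computed path has a barrier of 27.1 kcal/mol in electronic energy above the complex of the two partners at B3LYP-D3(BJ)/def2-SVP in the gas phase. A single-point energy on the same geometries yields a barrier of 36.5 kcal/mol in electronic energy above the complex of the two partners at ωB97M-V/def2-TZVP//B3LYP-D3(BJ)/def2-SVP in the gas phase.

What do the bonds around O2 look like at that top? For the peroxide bond and the hydrogen, O2-O6 is further along than O2-H2 at the transition state. For the new bond to carbon, at the transition state, O2-H2 is less advanced than C9-O2.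

Beyond the top, the thing to watch is H2: which oxygen holds it now? Look also at what is left between O2 and O6. On the product side, 74% into the stretch of the path in which the bonds change, the electronic energy at B3LYP-D3(BJ)/def2-SVP in the gas phase stands at 11.2 kcal/mol above the complex of the two partners; C9-O2 is 1.75 Å long (bond order 0.69), C4-O2 is 1.83 Å long (0.64), H2-O10 is 1.02 Å long (0.65), O2-H2 is 1.47 Å long (0.21), O2-O6 is 2.06 Å long (0.17).

The remaining question concerns the two bonds of the hydrogen, the one it gives up and the one it makes. For this pair the calculation settles the matter: along the path H2-O10 and O2-H2 change together.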